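`[Pd:3]([C@H:1](C(OC)=O)[CH2:5]c1ccccc1COc1ccc(cc1)CCC(=O)O)([Br:6])<-[P:4](C)(C)C`

My organic partner is an alkyl chain held on Pd3 through C1. C1 carries a methyl ester, and its neighbour C5 carries a benzene ring. That ring holds, on the adjacent position, a methylene ether to another benzene ring, and this ring ends in a propanoic acid tail. Here is the step: `[Pd:3]([C@H:1](C(OC)=O)[CH2:5]c1ccccc1COc1ccc(cc1)CCC(=O)O)([Br:6])<-[P:4](C)(C)C>>[PdH:3]<-1([Br:6])(<-[P:4](C)(C)C)<-[CH:1](C(OC)=O)=[CH:5]1c1ccccc1COc1ccc(CCC(=O)O)cc1`. The step is the loss of a beta hydrogen from a palladium alkyl to the metal. By the drawing, Pd3-H5 forms, and C5-H5 breaks; C5 joins Pd3 as part of the bound alkene. The source of both geometries and energies is a neural network potential named OrbMol v2. What sits on Pd3? The ligands of Pd3 at the start include trimethylphosphine and bromide. What else touches the metal? At the start H5 and C5 are held by Pd3 in an agostic contact, which the drawing does not show.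

A blind forecast came first; it saw a note on the starting form, the drawing and the kind of step, and no number. The forecaster took the start for an agostic complex, with the costly opening of a site and the rotation of the chain already paid for, and left only a short slide of H5 from C5 to the metal as C1 and C5 flattened toward a bound alkene. With C1 opposite P4, it placed the agostic hydrogen opposite the bromide, a weak donor that left that site electrophilic and ready to accept a hydride, while the strongly donating phosphine stayed away from the forming hydride. It judged that the ester on C1 kept the metal electrophilic by weakening the donation of the alkyl carbon, and that the aryl on C5 weakened the C5-H5 bond, stabilised positive charge there and conjugated with the forming double bond. It also weighed the ester's opposition to cationic build-up next door and the need of the ortho-substituted aryl to twist, decided these effects partly cancelled, and treated the ether and acid tail as a spectator. It called the barrier low and the saddle point late in metal-hydrogen terms, with Pd3-H5 almost a full hydride bond and C5-H5 well stretched.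

Now the calculation. At the start C1 stands across Pd3 from P4, at the end the former H5 from Br6; forms with the ligands rearranged were not computed. OrbMol v2 approximates ωB97M-V/def2-TZVPD, and a small network trained at that level on similar steps corrected the electronic energies. I turn to the energies. Energies are gas-phase electronic energy, counted from the first minimum, except where stated. I get a 2.4 kcal/mol barrier in electronic energy. A single initial conformer lies behind the barrier. The guess of 5.0 kcal/mol for the barrier in electronic energy turned out 2.6 kcal/mol too high. The same profile gives a free energy barrier of 1.4 kcal/mol at 298 K and one atmosphere (Grimme's treatment of low modes). The thermal terms were taken from the uncorrected potential. The electronic energies hold no zero-point energy, and a hydrogen moves in this step. Where does the step end? End minus start is -0.3 kcal/mol in electronic energy, too little to call one the lower. In free energy at 298 K the end lies at -0.7 kcal/mol against the start. I weigh both directions. One barrier of the step, forward or back, lies near the method's error.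

Where does the hydrogen stand? At the top of the barrier Pd3-H5 is 1.56 Å, in the final form 1.54 Å. The forecast of 1.59 Å for Pd3-H5 at the transition state turned out 0.03 Å too long. And the bond it leaves? In the starting form C5-H5 is 1.22 Å, at the top of the barrier 1.68 Å. For C5-H5 in the transition structure the guess stood at 1.48 Å, 0.20 Å too short. Then the carbons. In the starting form Pd3-C5 is 2.28 Å, at the top of the barrier 2.24 Å. In the starting form Pd3-C1 is 2.06 Å, at the top of the barrier 2.15 Å, in the final form 2.26 Å. C1-C5 passes from 1.48 Å through 1.41 Å at the top of the barrier to 1.37 Å. What shape does the alkene take? The bound alkene ends with its two groups on opposite sides of the double bond. Then the other ligands. Pd3-Br6 goes from 2.44 Å in the starting form to 2.49 Å at the top of the barrier and to 2.54 Å in the final form. At the top of the barrier Pd3-P4 measures 2.28 Å; it is 2.32 Å in the starting form and 2.24 Å in the final form. At the top of the barrier the angle P4-Pd3-H5 is 89°, in the final form 81°. One last line on coverage. The remaining steps of the cycle were not calculated.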